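We begin at the reactant end of the path, with the whole step on the board: `O=[N+]([O-])c1cccc([C:2]2=[C:5](Cl)[CH2:7][O:1][C:8](=O)[CH2:9]2)c1>>O=[C:8]=[O:1].O=[N+]([O-])c1cccc([C:2](=[CH2:9])[C:5](Cl)=[CH2:7])c1`. Take the left side slowly. The ring has six atoms. Going round it we meet C2, C5, C7, O1, C8 and C9. C2 and C5 share the ring double bond. C5 carries the chlorine, C2 carries the nitrophenyl ring, C7 and C9 are methylene carbons, and C8 is the carbonyl carbon, joined to O1 on one side and to C9 on the other. On the right side we see two molecules. C8 and O1 leave as carbon dioxide, along with the carbonyl oxygen on C8. The other four ring carbons stay as an open chain running C9, C2, C5, C7, with the chlorine on C5 and the nitrophenyl ring on C2.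

The step drawn here, read from left to right, is a retro-hetero-Diels-Alder loss of carbon dioxide from a 3,6-dihydro-2-pyranone to a diene.

Now we mark what has to change. Two bonds break, C9-C8 and C7-O1. C2-C5 drops to a single bond. C9-C2 rises to a double bond, C5-C7 rises to a double bond, and O1-C8 rises to a double bond.

We agree on our conventions here: energies are given in electronic energy at B3LYP-D3(BJ)/def2-SVP in the gas phase, unless something else is named, and a barrier is counted from the minimum at the reactant end of the path. In the same way, bond orders are Wiberg bond orders in the IAO basis and charges are IAO charges.

Our eye goes to the two breaking bonds, C9-C8 and C7-O1: 3% into the stretch of the path in which the bonds change, the electronic energy at B3LYP-D3(BJ)/def2-SVP in the gas phase stands at 13.2 kcal/mol above the minimum at the reactant end of the path; C9-C8 is 1.52 Å long (bond order 0.94), C7-O1 is 1.61 Å long (0.85).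

Do C9-C8 and C7-O1 change together, or one after the other? Along the path C9-C8 lags behind C7-O1. Where along the stretch does each of them reach the midpoint of its change? C7-O1 reaches half of its change at 39% of the stretch of the path in which the bonds change, and C9-C8 reaches half of its change at 62% of that stretch.

Where does the transition state lie? The transition state lies at 52% of that stretch, and judged by how far the bond changes have come, the transition state is central. Which of the two bonds has come further at that saddle point? At the transition state, C7-O1 is further along than C9-C8. How high does it stand? The calculation finds a barrier in electronic energy above the minimum at the reactant end of the path at B3LYP-D3(BJ)/def2-SVP in the gas phase that comes to 39.5 kcal/mol. Beside it we write a barrier in electronic energy above the minimum at the reactant end of the path at ωB97M-V/def2-TZVP//B3LYP-D3(BJ)/def2-SVP in the gas phase that comes to 45.7 kcal/mol.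

Then we return to C9-C8 and C7-O1: 74% into the stretch of the path in which the bonds change, the electronic energy at B3LYP-D3(BJ)/def2-SVP in the gas phase stands at 32.6 kcal/mol above the minimum at the reactant end of the path; C9-C8 is 2.00 Å long (bond order 0.30), C7-O1 is 2.38 Å long (0.08). At 74% of that stretch the path is not yet at its end: the energy there lies 35.1 kcal/mol above the minimum at the product end of the path. The calculation gives a reaction energy of -2.5 kcal/mol in electronic energy between the minima at the two ends of the path at B3LYP-D3(BJ)/def2-SVP in the gas phase.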